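The question is how high the barrier of this step stands and how its value moves with the level of theory and the medium: `Br[C:6]([CH:9]=[CH2:2])=[CH2:5].C/[N:8]=[CH:3]/c1cccnc1>>C[N:8]1[CH2:5][C:6](Br)=[CH:9][CH2:2][C@H:3]1c1cccnc1`. In the diene `[CH2:2]=[CH:9][C:6](=[CH2:5])Br` a bromine sits on C6, the inner carbon next to the methylene end C5, and C9 next to the methylene end C2 carries a hydrogen. In the heterodienophile `C/[N:8]=[CH:3]/c1cccnc1` a methyl group sits on N8 and a pyridine ring on C3.

As drawn, from left to right, this step is a hetero-Diels-Alder reaction of a diene with a heterodienophile. Two new bonds form, C2-C3 and C5-N8. C3-N8 drops to a single bond and C9-C6 rises to a double bond, while C2-C9 and C6-C5 each drop to a single bond. At the transition state the reacting atoms form a ring of six atoms, in the endo shape.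

An estimate should be possible from the structures alone. The forecaster reasoned that the heterodienophile should be a weak partner, with a methyl group on N8 and no electron-withdrawing activation there. It reasoned that the pyridyl ring on C3 should help somewhat. The bromine on C6 was expected to perturb the orbitals of the diene mildly. From these points the forecaster inferred its estimate of the barrier. For the overall energy, turning two pi bonds into two sigma bonds should release much energy. The forecaster expected a smaller gain than in an all-carbon cycloaddition, with a carbon-nitrogen double bond among the bonds given up.

The level is ωB97M-V/def2-TZVP//B3LYP-D3(BJ)/def2-SVP in the gas phase, the energies are given in electronic energy and a barrier is counted from the separated molecules, unless something else is named. The calculation gives a 25.4 kcal/mol barrier at ωB97M-V/def2-TZVP//B3LYP-D3(BJ)/def2-SVP in the gas phase, in electronic energy, above the separated molecules. The blind forecast of 28.0 kcal/mol for the barrier in electronic energy above the separated molecules at ωB97M-V/def2-TZVP//B3LYP-D3(BJ)/def2-SVP in the gas phase turned out 2.6 kcal/mol too high.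

One saddle point can carry several correct numbers. Level after level on the same structures (the saddle point and the minima on both sides, from B3LYP-D3(BJ)/def2-SVP), the barrier in electronic energy above the separated molecules in the gas phase reads 18.3 kcal/mol at B3LYP-D3(BJ)/def2-SVP, 22.6 kcal/mol at B3LYP-D3(BJ)/def2-TZVP, 16.3 kcal/mol at PBE0-D3(BJ)/def2-SVP, 25.8 kcal/mol at ωB97X-D/def2-TZVP and 25.4 kcal/mol at ωB97M-V/def2-TZVP. Each of the other levels can then be read against the level of the geometries. Set against B3LYP-D3(BJ)/def2-SVP, B3LYP-D3(BJ)/def2-TZVP//B3LYP-D3(BJ)/def2-SVP raises the barrier, counted from the separated molecules, by 4.3 kcal/mol; both barriers are in electronic energy in the gas phase. In the second comparison, set against B3LYP-D3(BJ)/def2-SVP, PBE0-D3(BJ)/def2-SVP//B3LYP-D3(BJ)/def2-SVP lowers the barrier, counted from the separated molecules, by 2.0 kcal/mol; both barriers are in electronic energy in the gas phase. In the third, set against B3LYP-D3(BJ)/def2-SVP, ωB97X-D/def2-TZVP//B3LYP-D3(BJ)/def2-SVP raises the barrier, counted from the separated molecules, by 7.5 kcal/mol; both barriers are in electronic energy in the gas phase.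

The continuum media come at the end of the list. The barrier, counted from the separated molecules, moves by 0.2 kcal/mol on the way from the gas phase into a conductor-like polarizable continuum model of acetonitrile, at B3LYP-D3(BJ)/def2-SVP, in electronic energy: the two values count as about the same. Next, the barrier, counted from the separated molecules, moves by 0.7 kcal/mol on the way from the gas phase into the SMD (solvation model based on density) continuum model of acetonitrile, at B3LYP-D3(BJ)/def2-SVP, in electronic energy: the two values count as about the same. Then, the barrier, counted from the separated molecules, moves by 0.2 kcal/mol on the way from the gas phase into a conductor-like polarizable continuum model of toluene, at B3LYP-D3(BJ)/def2-SVP, in electronic energy: the two values count as about the same. Finally, the barrier, counted from the separated molecules, moves by 0.0 kcal/mol on the way from the gas phase into the SMD (solvation model based on density) continuum model of toluene, at B3LYP-D3(BJ)/def2-SVP, in electronic energy: the two values count as about the same.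

The step ends in the six-membered ring of `CN1CC(Br)=CC[C@H]1c1cccnc1`. The path has a -28.4 kcal/mol reaction energy at ωB97M-V/def2-TZVP//B3LYP-D3(BJ)/def2-SVP in the gas phase, in electronic energy, between the minima at the two ends of the path. It also has a -26.1 kcal/mol reaction energy at B3LYP-D3(BJ)/def2-SVP in the gas phase, in electronic energy, between the minima at the two ends of the path. The separated species give a -33.1 kcal/mol reaction energy at ωB97M-V/def2-TZVP//B3LYP-D3(BJ)/def2-SVP in the gas phase, in electronic energy, between the separate, relaxed molecules of the two sides. The blind forecast of -25.0 kcal/mol for the reaction energy in electronic energy between the separate, relaxed molecules of the two sides at ωB97M-V/def2-TZVP//B3LYP-D3(BJ)/def2-SVP in the gas phase turned out 8.1 kcal/mol too high.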